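Notes to self on `C[CH:3]1O[CH2:4]1.[CH-:6]=[N+:8]=[CH2:9]>>C[CH:3]1O[CH2:4][CH2:9][N:8]=[CH:6]1`. Start with what is drawn. The first partner, `C[CH:3]1O[CH2:4]1`, is a three-membered ring made of C3, C4 and an oxygen. C3 carries the methyl group and one hydrogen; C4 is a methylene. Both carbons are bonded to the ring oxygen and to each other. The second partner, `[CH-:6]=[N+:8]=[CH2:9]`, is a chain of three heavy atoms: C6 with one hydrogen and a formal negative charge, N8 in the middle with a formal positive charge, and C9 as a methylene end.

The product `C[CH:3]1O[CH2:4][CH2:9][N:8]=[CH:6]1` is a six-membered ring. Walking round it: C3, oxygen, C4, C9, N8, C6, and back to C3. The oxygen still bridges C3 and C4, so both carbon-oxygen bonds stay in place. What goes is the carbon-carbon bond of the small ring: C3-C4 breaks. In its place the chain is inserted, with C3-C6 as one new bond and C4-C9 as the other new bond. The methyl group ends up next to the spot where C6 attaches, while C4 and C9 are both plain methylene groups. In the product N8 is drawn with a double bond to C6 and a single bond to C9, and the formal charges are gone.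

Questions to carry along the path. Where does the transition state lie in the stretch where these three bonds change? How do the breaking bond and the new bond at C4 compare at that point? Do the bonds change in one go or in separate stages? How high is the climb?

Conventions once, then never again: bond orders are Wiberg bond orders in the IAO basis; and unless something else is named, an energy here is an electronic energy at B3LYP-D3(BJ)/def2-SVP in the gas phase, and a barrier is counted from the complex of the two partners.

At the reactant end, look at the two contacts between the partners and at the ring bond: at 1% of the stretch of the path in which the bonds change the electronic energy at B3LYP-D3(BJ)/def2-SVP in the gas phase is 31.7 kcal/mol above the complex of the two partners, with C3-C6 at 2.56 Å (bond order 0.05), C4-C9 at 2.43 Å (0.06), C3-C4 at 1.56 Å (0.94).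

Next thing to locate is the saddle point. In the calculation the transition state comes at 29% of the stretch of the path in which the bonds change, and judged by how far the bond changes have come, the transition state is early. For the two bonds that share C4, C3-C4 and C4-C9 are about equally far along at the transition state. On the overall course, along the path the bonds change in one stage.

Each bond also has its own midpoint. For the ring bond, C3-C4 is half changed at 34% of the stretch of the path in which the bonds change. For the bond between the two methylene carbons, C4-C9 is half changed at 36% of that stretch. For the bond at the carbon with the methyl group, C3-C6 is half changed at 43% of that stretch.

Then look toward the product end and check what is left of the old ring bond and where the two new bonds stand: at 74% of the stretch of the path in which the bonds change the electronic energy at B3LYP-D3(BJ)/def2-SVP in the gas phase is 0.6 kcal/mol below the complex of the two partners, with C3-C6 at 2.11 Å (bond order 0.75), C4-C9 at 1.79 Å (0.91), C3-C4 at 2.15 Å (0.05).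

Finally the height. The path's own top corresponds to a barrier in electronic energy above the complex of the two partners at B3LYP-D3(BJ)/def2-SVP in the gas phase that comes to 51.4 kcal/mol. The single-point check on the same geometries yields a barrier in electronic energy above the complex of the two partners at ωB97M-V/def2-TZVP//B3LYP-D3(BJ)/def2-SVP in the gas phase that comes to 54.8 kcal/mol.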